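Question: what barrier, what lengths of the forming bonds and what kind of transition state belong to the step `CC[N:3]=[N+:5]=[N-:9].c1cc(C[C:1]#[CH:6])co1>>CC[n:3]1[n:5][n:9][c:1](Cc2ccoc2)[cH:6]1`?

On seeing the structures, the forecaster reasoned that an alkyl azide and an unactivated alkyne would both react poorly without a catalyst. As drawn, from left to right, this step is a 1,3-dipolar cycloaddition of an azide to an alkyne. Partner A is `CC[N:3]=[N+:5]=[N-:9]`, which bears N3, N5 and N9, and partner B is `[CH:6]#[C:1]Cc1ccoc1`, which bears C1 and C6. N3 carries the ethyl group and N9 is the terminal nitrogen of the azide. C6 is the terminal alkyne carbon, which bears hydrogen, and C1 is the internal one, joined through a methylene link to the furan ring. Two bonds form, N3-C6 and N9-C1. The product holds a five-membered triazole ring, with the ethyl group on one nitrogen and the furan-bearing methylene group on a ring carbon.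

The forecaster expected both frontier-orbital gaps to be large. From those gaps the forecaster inferred the height of the barrier above the complex of the two partners. The ethyl group on N3 was thought to do little, and the forecaster judged the furan ring to be insulated from the triple bond by the methylene group. The forecaster reasoned that the approach would be somewhat asymmetric. It expected N3-C6 to be slightly shorter and more advanced than N9-C1, since C6 would be the unsubstituted end and C1 would be the substituted one. The forecaster reasoned that the step should release a great deal of energy because a triazole would form. It pictured the partners as still apart at the saddle point, with the triple bond and the azide only slightly bent. The forecaster concluded that the transition state would be early.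

What does the top of the path look like? The calculation locates a saddle point with a single imaginary frequency of 416i cm-1. N3-C6 makes up 42% of the stretching of the two forming bonds in the imaginary mode, and N9-C1 makes up 58% of the stretching of the two forming bonds in the imaginary mode. Along the path the bonds change in one stage, and along the path N3-C6 and N9-C1 change together.

The next question is the two forming bonds. The optimised structure has N3-C6 measuring 2.19 Å at the transition state. The forecast of 2.15 Å for N3-C6 was 0.04 Å too short, which counts as a hit. Its counterpart is N9-C1 measuring 2.21 Å. The forecast of 2.25 Å for N9-C1 was 0.04 Å too long, which counts as a hit. N3-C6 at the transition state, 2.19 Å, and N9-C1, 2.21 Å, are about the same. For scale, the calculation has N3-C6 measuring 1.36 Å at the product end of the path and N9-C1 measuring 1.36 Å.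

Bond orders are Wiberg bond orders in the IAO basis and charges are IAO charges, at B3LYP-D3(BJ)/def2-SVP. The forming bonds show an N3-C6 bond order of 0.28 at the transition state and an N9-C1 bond order of 0.28. Within the two molecules stand an N3-N5 bond order of 1.47, an N5-N9 bond order of 2.12 and a C6-C1 bond order of 2.55. The two forming bonds have made 22% of their change in bond order on average, and the structure has a synchronicity of 0.97 at the transition state. At the transition state, N3-C6 and N9-C1 are about equally far along. The blind forecast that the transition state would be early holds: the saddle point is early.

How does the charge lie between the two molecules? The saddle point has a net charge of 0.00 e on partner A at the transition state and a net charge of 0.00 e on partner B at the transition state.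

What does it cost to reach this structure? What follows is electronic energy at ωB97M-V/def2-TZVP on geometries from B3LYP-D3(BJ)/def2-SVP in the gas phase, with each barrier counted from the complex of the two partners, wherever nothing else is named. The electronic distortion energy of partner B at B3LYP-D3(BJ)/def2-SVP in the gas phase, 7.6 kcal/mol, is smaller than that of partner A, 18.2 kcal/mol. Against this stands an electronic interaction energy of -12.0 kcal/mol between the two distorted partners at the transition state at B3LYP-D3(BJ)/def2-SVP in the gas phase.

Turning to a continuum medium, at B3LYP-D3(BJ)/def2-SVP, in electronic energy, a conductor-like polarizable continuum model of acetonitrile in place of the gas phase raises the barrier, counted from the separated molecules, by 2.0 kcal/mol. With the other model, at B3LYP-D3(BJ)/def2-SVP, in electronic energy, the SMD (solvation model based on density) continuum model of acetonitrile in place of the gas phase moves the barrier, counted from the separated molecules, by 0.9 kcal/mol: the two values count as about the same.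

Last comes the height itself: one set of structures, the saddle point and the minima on both sides as optimised at B3LYP-D3(BJ)/def2-SVP, gives a barrier in electronic energy above the complex of the two partners in the gas phase of 18.2 kcal/mol at B3LYP-D3(BJ)/def2-SVP, 18.7 kcal/mol at B3LYP/6-31G(d), 17.3 kcal/mol at B3LYP-D3(BJ)/6-31G(d), 21.5 kcal/mol at ωB97X-D/def2-SVP and 22.4 kcal/mol at ωB97M-V/def2-TZVP. The blind forecast of 25.5 kcal/mol for the barrier in electronic energy above the complex of the two partners at ωB97M-V/def2-TZVP//B3LYP-D3(BJ)/def2-SVP in the gas phase was 3.1 kcal/mol too high.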